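You want the bonds that have to be made and broken, named by their atom labels: read them off the reaction as drawn, `CCC[C:4]1=[C:3](C(F)(F)F)[CH2:2][N:7]=[N:6][CH2:8]1>>CCC[C:4]([C:3](C(F)(F)F)=[CH2:2])=[CH2:8].[N:7]#[N:6]`. As drawn, from left to right, this step is a retro-Diels-Alder loss of dinitrogen from a 3,6-dihydropyridazine to a diene.

What do you have on the left? One molecule, a six-membered ring that holds two neighbouring nitrogens. Walk round it and you meet C2, N7, N6, C8, C4 and C3; N6 and N7 share a double bond, and so do C3 and C4. On the right you have two molecules: dinitrogen, made of N7 and N6, and an open-chain diene with the carbon sequence C2, C3, C4, C8. Which bonds are gone? C2-N7 breaks and C8-N6 breaks, two bonds. Which are new? No pair of atoms is joined that was apart on the left; the change lies in bonds already there. C2-C3 rises to a double bond, C4-C8 rises to a double bond, and N6-N7 rises to a triple bond. C3-C4 drops to a single bond. What sits at these atoms? C2 and C8 are methylene carbons in the ring and methylene ends in the diene. C3 carries the trifluoromethyl group, and C4 carries a propyl group.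

One set of geometries, optimised at B3LYP-D3(BJ)/def2-SVP, serves both levels; a reaction energy is the difference between the separate, relaxed molecules of the two sides; the energies are electronic, in the gas phase. For this step the calculation gives a reaction energy of -28.7 kcal/mol at B3LYP-D3(BJ)/def2-SVP and of -34.5 kcal/mol at B3LYP-D3(BJ)/def2-TZVP; the shift is -5.8 kcal/mol. In this class, with 345 steps counted, shifts run from -6.6 kcal/mol to -5.5 kcal/mol in eight cases of ten, with a median of -6.1 kcal/mol; this step is among those counted and lies inside that span. As to a further step of the class, take 6.1 kcal/mol off the value at B3LYP-D3(BJ)/def2-SVP, and the result estimates its reaction energy at B3LYP-D3(BJ)/def2-TZVP; the margin is 0.6 kcal/mol, that span's farthest reach from its median; it is the shift's spread that the margin measures: how near either level comes to the true value is another matter. Applied to this step, the rule turns -28.7 kcal/mol into -34.8 kcal/mol (less 6.1 kcal/mol); the value computed at B3LYP-D3(BJ)/def2-TZVP is -34.5 kcal/mol, 0.3 kcal/mol away, inside the margin.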